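Which bonds change in `CC(C)(C)O/[CH:7]=[CH:5]/[CH2:3][N:6]=[N+:2]=[N-:1]>>CC(C)(C)O[C@H:7]([CH:5]=[CH2:3])[N:1]=[N+:2]=[N-:6]`, and what margin do I keep on its barrier?

The bond to be made is N1-C7, and the bond to be broken is N6-C3. As drawn, from left to right, this step is a [3,3]-sigmatropic shift of an allylic azide (Winstein rearrangement). Let us read the two structures atom by atom. The reactant is an allylic azide and also an enol ether. C3 is a methylene carbon, bonded to C5 and to N6 of the azide. C5-C7 is the double bond of the reactant, drawn trans, with C3 on C5 and the oxygen of a tert-butoxy group on C7. Each of C5 and C7 bears one hydrogen. The azide is a chain of three nitrogens, N6, N2 and N1, with N2 in the middle and N1 as its free end. In the product, N1 is the atom bonded to carbon, and N6 is the free end. C3-C5 rises to a double bond, which leaves C3 as a terminal methylene carbon. C5-C7 drops to a single bond. C7 now carries four different partners, namely hydrogen, the oxygen, N1 and C5, and it is drawn as a stereocentre.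

Every barrier is taken from the reactant at its lowest located minimum; the barriers told here are electronic energies, all at B3LYP-D3(BJ)/def2-SVP; every structure stays as optimised in the gas phase; a solvent model changes the energy alone. For this step the calculation gives a barrier of 19.9 kcal/mol in the gas phase and of 16.9 kcal/mol in a conductor-like polarizable continuum model of acetonitrile: the change of medium shifts the barrier by -3.0 kcal/mol. Looking at all 140 counted steps of this class, the shift of the barrier has -1.7 kcal/mol as its median and -2.6 kcal/mol to -0.7 kcal/mol as the span of eight in ten; this step, itself counted, lies below that span. With a further step of the class in view, the barrier in the conductor-like model of acetonitrile is estimated as the one in the gas phase less 1.7 kcal/mol; that estimate has a margin of 1.0 kcal/mol (so far does the span reach from its median); what the margin covers is the shift's spread among the counted steps, not a model's error; more than half of the median shift is margin here (1.0 kcal/mol of 1.7 kcal/mol): the direction carries to a further step, the size much less so. On the present step 19.9 kcal/mol less 1.7 kcal/mol comes out at 18.2 kcal/mol; the calculation in the conductor-like model of acetonitrile gives 16.9 kcal/mol, so that 1.3 kcal/mol lies between the two, outside the margin; with nothing taken off the gap would be 3.0 kcal/mol.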